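Bonds to make and break in `COC(=O)[c:7]1[n:3][n:9][cH:5][n:6][n:11]1.COC[C:1]#[C:2]C>>COC[C:1]1=[C:2](C)[C@@:7]2(C(=O)OC)[N:3]=[N:9][C@@H:5]1[N:6]=[N:11]2`: C7-C2 and C5-C1 form, and no connection between two atoms breaks outright. As drawn, from left to right, this step is a Diels-Alder reaction of an azine with an alkyne. On the left stand two molecules: the azine `COC(=O)[c:7]1[n:3][n:9][cH:5][n:6][n:11]1`, a six-membered ring of four nitrogens and two carbons, and the alkyne `C[C:2]#[C:1]COC`, whose triple bond is C2-C1. On the right stands one bicyclic molecule, `COC[C:1]1=[C:2](C)[C@:7]2(C(=O)OC)[N:11]=[N:6][C@H:5]1[N:9]=[N:3]2`, with C7 and C5 as its bridgeheads and three two-atom bridges between them. Any two of those bridges make up a six-membered ring with the bridgeheads, which gives three such rings. C7 carries the methyl ester group and C2 the methyl group, and C7-C2 joins these two substituted carbons. C5 carries a hydrogen and C1 the methoxymethyl group, and C5-C1 joins this second pair. C2-C1 drops to a double bond and is one bridge. Inside the old ring, C7-N3, C7-N11, N6-C5 and N9-C5 drop to single bonds. N3-N9 and N11-N6 rise to double bonds and are the other two bridges. Both C7 and C5 are drawn as stereocentres on the right, where each has four single bonds. Throughout this class two molecules become one; both reaction energies are taken between the separate, relaxed molecules of the two sides, the reactant side's energy being taken off the product side's; energies, geometries and harmonic frequencies alike come from B3LYP-D3(BJ)/def2-SVP, gas phase. This step has an electronic reaction energy of -42.9 kcal/mol; with zero-point energy it stands at -39.7 kcal/mol: a correction of +3.2 kcal/mol. Zero-point energy is what vibrations hold even at absolute zero, and the correction is its change from the reactant side to the product side; one molecule made from two has more vibrations than the two had together. Class aside, over 30,156 computed steps in which two molecules become one, none larger than 28 non-hydrogen atoms, the median correction is +4.5 kcal/mol, four in five from +3.4 kcal/mol to +5.6 kcal/mol; so the rule by the count of molecules reads, for a step of no known class: its electronic reaction energy plus 4.5 kcal/mol, with 1.1 kcal/mol as the margin. That margin comes from the classes counted, most of them cycloadditions, and holds less often outside them. Among 182 counted steps of this class the median correction is +3.5 kcal/mol; +3.0 kcal/mol to +3.9 kcal/mol holds four in five; this step lies inside that range. On a further step of the class the estimate of the reaction energy with zero-point energy is its electronic reaction energy plus 3.5 kcal/mol, with a margin of 0.5 kcal/mol, and at least four in five of the counted corrections lie that near the median; neither margin says how accurate a reaction energy is at this level: each measures the spread of the correction. On this step, by the count of molecules alone, -42.9 kcal/mol plus 4.5 kcal/mol gives -38.4 kcal/mol, which lies 1.3 kcal/mol from the computed -39.7 kcal/mol: outside the count's margin of 1.1 kcal/mol. By the class's median, -42.9 kcal/mol plus 3.5 kcal/mol, the estimate for this step is -39.4 kcal/mol: a gap of 0.3 kcal/mol to the computed -39.7 kcal/mol, inside the class's margin of 0.5 kcal/mol; the nearer estimate is the class's.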